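Which bonds change in `[CH:8]#[N+:4][NH-:1].CC(=O)O[C:7]1=[CH:9]CCC1>>CC(=O)O[C@:7]12CCC[C@H:9]1[NH:1][N:4]=[CH:8]2`, and how high is the barrier of this step?

In the nitrile imine `[CH:8]#[N+:4][NH-:1]`, C8 bears one hydrogen and is joined by a triple bond to N4, which carries the formal positive charge and bears no hydrogen. N1, at the other end of the chain, carries the formal negative charge and bears one hydrogen. The alkene `CC(=O)O[C:7]1=[CH:9]CCC1` is a cyclopentene with an acetate group on its double bond. C7 bears that group through the ester oxygen and has no hydrogen, while C9 bears one hydrogen. Beyond these two carbons, three methylene groups complete the ring, and one of them stands on each of C7 and C9. The step drawn here, read from left to right, is a 1,3-dipolar cycloaddition of a nitrile imine to an alkene.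

Two bonds form. C8-C7 joins the carbon end of the nitrile imine to the carbon that bears the acetate group, and N1-C9 joins the nitrogen end to the carbon that bears hydrogen. C8-N4 drops to a double bond, and C7-C9 drops to a single bond. The acetate group and the three methylene groups take part in none of these changes.

New in the product `CC(=O)O[C@:7]12CCC[C@H:9]1[NH:1][N:4]=[CH:8]2` is a ring through C7, C8, N4, N1 and C9, fused to the carbocycle along C7-C9, and the two formal charges are gone. C7 now bears the acetate oxygen and C8, C9 bears its hydrogen and N1, and both carbons are drawn as stereocentres.

Electronic energies in the gas phase, barriers from the separated molecules; both levels on geometries from B3LYP-D3(BJ)/def2-SVP. From M06-2X/def2-TZVP to ωB97M-V/def2-TZVP this step's barrier goes from 9.6 kcal/mol to 8.2 kcal/mol: by -1.4 kcal/mol. In its class, 173 steps computed alike, the same change comes to -1.2 kcal/mol in the median and to between -1.7 kcal/mol and -0.7 kcal/mol in eight of ten: this step lies inside that span. Add the class's median to a barrier at M06-2X/def2-TZVP: in eight of ten or more of these steps the sum lay within 0.5 kcal/mol of the barrier at ωB97M-V/def2-TZVP; on a next step of the class allow for as much. This step's own sum, 8.4 kcal/mol, misses its barrier at ωB97M-V/def2-TZVP by 0.2 kcal/mol: within the allowance; without the median added the miss is 1.4 kcal/mol; this step is one of the 173 steps counted.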